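What happens to the atoms in this step, and what can I carry over from its numbers to a further step of its class?

Begin with the groups on the reacting atoms, as drawn in `C[C:2](C)=[S+:3][O-:9].c1ccc([C:7]#[CH:6])nc1>>C[C:2]1(C)[S:3][O:9][CH:6]=[C:7]1c1ccccn1`: two methyl groups sit on C2, a pyridine ring sits on C7 through the ring carbon next to its nitrogen, and C6 carries one hydrogen. The step drawn here, read from left to right, is a 1,3-dipolar cycloaddition of a sulfine (a thiocarbonyl oxide) to an alkyne.

The left side holds two molecules. In the sulfine, C2 is double-bonded to S3, which bears a formal positive charge, and S3 is bonded to O9, which bears a formal negative charge. In the alkyne, a triple bond joins C7 to C6, the terminal carbon. The right side holds one neutral molecule, with a ring of five atoms that runs C2, S3, O9, C6, C7 and back to C2. Two bonds are new on the product side: C2-C7 joins the sulfine carbon to the inner alkyne carbon, and O9-C6 joins the sulfine oxygen to the terminal alkyne carbon. No bond is gone outright. C2-S3 drops to a single bond, and C7-C6 is a double bond in the product. The product carries no formal charge on S3 or O9.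

Electronic energies in the gas phase are used throughout; reaction energies are differences between the separate, relaxed molecules of the two sides; the two levels differ in how the energy is computed, not in the structures: the geometries are those of B3LYP-D3(BJ)/def2-SVP. The reaction energy of this step is -63.2 kcal/mol at B3LYP-D3(BJ)/def2-SVP, -43.5 kcal/mol at B3LYP-D3(BJ)/def2-TZVP: the reaction energy shifts by +19.7 kcal/mol. Among the 679 steps counted for this class, the same change of level shifts the reaction energy by +19.0 kcal/mol in the median, by +17.7 kcal/mol to +20.7 kcal/mol in eight of ten; this step is among those counted and lies inside that span. With a further step of this class in hand, add 19.0 kcal/mol to its reaction energy at B3LYP-D3(BJ)/def2-SVP to estimate the one at B3LYP-D3(BJ)/def2-TZVP; 1.7 kcal/mol is the margin, as far as that span reaches from the median; the margin is on the shift between the two levels alone, not on how accurate either level is. This step by the rule: -63.2 kcal/mol plus 19.0 kcal/mol comes to -44.2 kcal/mol, where B3LYP-D3(BJ)/def2-TZVP gives -43.5 kcal/mol; the two values lie 0.7 kcal/mol apart, inside the margin.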